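I start from the drawing and nothing else: `COC(OC)c1cc[c:2](-[c:8]2[n:9][o:7][c:4](=O)[o:5]2)o1>>COC(OC)c1cc[c:2]([N:9]=[C:8]=[O:5])o1.O=[C:4]=[O:7]`. C2 is a ring carbon of the furan, bonded to the furan oxygen. It carries the five-membered ring through C2-C8. The other carbon beside the furan oxygen bears a carbon with two methoxy groups, and the drawing keeps that group as it is. I walk round the five-membered ring: C8, N9, O7, C4, O5, and back to C8. C8 is bonded to both N9 and O5. N9 is joined to O7, so the ring holds a nitrogen-oxygen bond. C4 sits between O7 and O5 and carries a carbonyl oxygen outside the ring.

As drawn, from left to right, this step is a loss of carbon dioxide from a dioxazolone to an isocyanate (the Lossen type).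

Now I list what must change. C2-N9 forms, so the furan carbon ends up on nitrogen. C2-C8 breaks. N9-O7 breaks, and C4-O5 breaks. That makes one bond formed and three broken. On the right of the arrow, C4 and O7 stand in carbon dioxide with the carbonyl oxygen. N9, C8 and O5 stand in the isocyanate chain on C2. C8-O5 rises to a double bond. O7-C4 rises to a double bond.

Time to put numbers on this. Energies are given in electronic energy at B3LYP-D3(BJ)/def2-SVP in the gas phase and a barrier is counted from the minimum at the reactant end of the path, unless something else is named. The bond orders are of Wiberg's kind, in the IAO basis.

I look at C2 and N9, then at N9-O7 and C4-O5. At 1% of the stretch of the path in which the bonds change, the electronic energy at B3LYP-D3(BJ)/def2-SVP in the gas phase is 9.5 kcal/mol above the minimum at the reactant end of the path, with C2-N9 at 2.36 Å (bond order 0.02), C2-C8 at 1.48 Å (1.01), N9-O7 at 1.46 Å (0.95), C4-O5 at 1.48 Å (0.87). The path runs in one stage.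

Where does the transition state lie? The transition state is reached at 31% of the stretch of the path in which the bonds change. How high is that saddle point? The climb comes out as a 39.3 kcal/mol barrier in electronic energy above the minimum at the reactant end of the path at B3LYP-D3(BJ)/def2-SVP in the gas phase. Beside it stands a 42.8 kcal/mol barrier in electronic energy above the minimum at the reactant end of the path at ωB97M-V/def2-TZVP//B3LYP-D3(BJ)/def2-SVP in the gas phase. How far have the four bonds moved there? At the transition state the four forming and breaking bonds stand, on average, at 43% of their change in bond order; under 40% counts as early and over 60% as late, so it is central; the per cent of the stretch measures something else, the place on the way.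

Do the four bonds change together, or one after the other? Taking C2-N9, along the path C4-O5 changes before C2-N9, and along the path C2-N9 lags behind N9-O7. Turning to C2-C8, along the path C2-C8 lags behind C4-O5, and along the path N9-O7 changes before C2-C8.

Now my eye goes to C2-N9 and C2-C8. At 51% of the stretch of the path in which the bonds change, the electronic energy at B3LYP-D3(BJ)/def2-SVP in the gas phase is 27.0 kcal/mol above the minimum at the reactant end of the path, with C2-N9 at 1.79 Å (bond order 0.54), C2-C8 at 1.53 Å (0.73), N9-O7 at 2.27 Å (0.05), C4-O5 at 2.25 Å (0.08). The point at 51% of that stretch is not the path's end: its energy stands 78.7 kcal/mol above the minimum at the product end of the path. In the calculation the step has a -51.7 kcal/mol reaction energy in electronic energy between the minima at the two ends of the path at B3LYP-D3(BJ)/def2-SVP in the gas phase.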